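Student: In `C[N:8](C)[CH2:7]/[N:1]=[CH:5]\N>>C[N:8](C)[CH:5](N)[N:1]=[CH2:7]`, how far does the barrier differ from one level of theory to the next?

Tutor: Let us begin with the bonds. N8-C5 has to form and C7-N8 has to break. Read both sides of the arrow and you find two further changes: C5-N1 drops to a single bond, and C7-N1 rises to a double bond. The nitrogen N8, with its two methyl groups, starts on the methylene carbon C7 and ends on C5, the carbon that carries the amino group. C7 and C5 are the two neighbours of N1, so N8 has to pass from one neighbour of N1 to the other. At the saddle point the reacting atoms N8, C7, N1 and C5 form a ring of four atoms.

The saddle point and the minima on both sides of it were optimised at B3LYP-D3(BJ)/def2-SVP. Every other level you will meet here is a single point on those geometries. A barrier in a paper is always a barrier at some level, so each number below carries the name of its level. Three questions are open. How high is the barrier at the level of the geometry? What reaction energy goes with it? How far do the single points stand from that level?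

Start with the geometry's own level. The level is B3LYP-D3(BJ)/def2-SVP in the gas phase and the energies are given in electronic energy, unless something else is named; a barrier is counted from the minimum at the reactant end of the path. The calculation gives the step a 66.4 kcal/mol barrier in electronic energy above the minimum at the reactant end of the path at B3LYP-D3(BJ)/def2-SVP in the gas phase. The step as a whole comes with a reaction energy of 18.0 kcal/mol in electronic energy between the minima at the two ends of the path at B3LYP-D3(BJ)/def2-SVP in the gas phase.

Now leave the dispersion term out and keep the basis set, which brings us to B3LYP/def2-SVP. This single point assigns the step a 67.1 kcal/mol barrier in electronic energy above the minimum at the reactant end of the path at B3LYP/def2-SVP//B3LYP-D3(BJ)/def2-SVP in the gas phase. For the two ends of the step it yields a reaction energy of 18.3 kcal/mol in electronic energy between the minima at the two ends of the path at B3LYP/def2-SVP//B3LYP-D3(BJ)/def2-SVP in the gas phase. What does the dispersion term itself do to the barrier? At B3LYP-D3(BJ)/def2-SVP, in electronic energy, the D3(BJ) dispersion term moves the barrier, counted from the minimum at the reactant end of the path, by 0.8 kcal/mol, which counts as about the same.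

Next take another functional with another basis set, M06-2X/def2-TZVP. Here the step comes out with a 66.1 kcal/mol barrier in electronic energy above the minimum at the reactant end of the path at M06-2X/def2-TZVP//B3LYP-D3(BJ)/def2-SVP in the gas phase. Its companion figure is a reaction energy of 16.1 kcal/mol in electronic energy between the minima at the two ends of the path at M06-2X/def2-TZVP//B3LYP-D3(BJ)/def2-SVP in the gas phase. How far is this from the geometry's own level? Going from B3LYP-D3(BJ)/def2-SVP to M06-2X/def2-TZVP//B3LYP-D3(BJ)/def2-SVP, in electronic energy in the gas phase, moves the barrier, counted from the minimum at the reactant end of the path, by 0.2 kcal/mol, which counts as about the same.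

The remaining single point uses ωB97M-V/def2-TZVP. It assigns the step a 65.1 kcal/mol barrier in electronic energy above the minimum at the reactant end of the path at ωB97M-V/def2-TZVP//B3LYP-D3(BJ)/def2-SVP in the gas phase. Alongside stands a reaction energy of 15.7 kcal/mol in electronic energy between the minima at the two ends of the path at ωB97M-V/def2-TZVP//B3LYP-D3(BJ)/def2-SVP in the gas phase. And the shift for this level? Going from B3LYP-D3(BJ)/def2-SVP to ωB97M-V/def2-TZVP//B3LYP-D3(BJ)/def2-SVP, in electronic energy in the gas phase, lowers the barrier, counted from the minimum at the reactant end of the path, by 1.3 kcal/mol.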